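In `[H]/N=C(/C)[N+:4](N)([O-:6])[CH2:1]C>>[H]/N=C(/C)[N:4](N)[O:6][CH2:1]C`, C1-O6 forms and C1-N4 breaks. A carbon-oxygen bond forms and a carbon-nitrogen bond breaks: this step and the other members of its class, steps that start from one molecule, taken from a public data set and computed anew, share this pattern of bonds. The sorting looks at the changing bonds and at which of them share an atom, at nothing beyond in the molecule; the members hold up to 10 non-hydrogen atoms. The reactant is an amine oxide, neutral overall, built around the four-coordinate nitrogen N4, which bears a formal positive charge. Four groups are attached to N4: the oxygen O6, an amino group, the methylene carbon C1 of an ethyl group, and the carbon of an imine unit. That imine carbon also carries a methyl group, and its double bond joins it to a nitrogen with one hydrogen. O6 is bonded to N4 alone and bears a formal negative charge. C1 holds two hydrogens and a methyl group beside its bond to N4, and it is the one carbon of the molecule that changes a partner. O6 and C1 are direct neighbours of N4, which places the two atoms of the new bond one bond away from N4 on either side. In the product C1 is bonded to O6: an ethoxy group stands on N4. O6 now bears two single bonds, and N4 is three-coordinate and, like O6, carries no formal charge. B3LYP-D3(BJ)/def2-SVP, gas phase, for energies, geometries and harmonic frequencies alike; in this class one molecule passes through the saddle point, and both barriers count from the minimum at the reactant end of the path. Zero-point energy is what a molecule's vibrations keep at absolute zero; a barrier takes in its change from starting point to saddle point. In electronic energy the barrier is 57.3 kcal/mol, with zero-point energy 55.3 kcal/mol: this step's correction comes to -2.0 kcal/mol. Over 137 counted steps of the class: a median correction of -2.1 kcal/mol, -2.7 kcal/mol to -0.9 kcal/mol for four in five; this step's correction lies inside that range. On a further step of the class take 2.1 kcal/mol off the electronic barrier and keep a margin of 1.2 kcal/mol: that held in at least four of five counted steps. 57.3 kcal/mol less 2.1 kcal/mol leaves 55.2 kcal/mol; computed: 55.3 kcal/mol; the gap, 0.1 kcal/mol, lies inside the margin.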